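I begin with what joins and what parts in this step. `[Rh+2:6]<-1<-2<-3<-4(<-[n:3]5c6-c(n(nc5-c5cccc[cH:5]5)-c5ccccc5)cc(cc6)=O)([O:1]C(=[O:4])C(C)(C)C)<-[c-]5([c]4(C)[c]1([c]3(C)[c]52C)C)C>>[Rh+2:6]<-1<-2<-3<-4<-5([c:5]6c(cccc6)-c6[n:3]5c5-c(cc(=O)cc5)n(-c5ccccc5)n6)(<-[c]5(C)[c]4(C)[c-]1([c]3(C)[c]25C)C)<-[O:1]=C(C(C)(C)C)[OH:4]` As drawn, Rh6-C5 and H5-O4 form, and C5-H5 breaks. I name the event before I go on. What happens here is a carbon-hydrogen cleavage at rhodium in which a bound carboxylate takes the hydrogen. Now I read the metal. The ligands of Rh6 at the start include pentamethylcyclopentadienyl and pivalate. OrbMol v2 (a neural network potential) gave both energies and geometries.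

I go round Rh6 atom by atom. The five-membered carbon ring sits on the metal through all its carbons, and each of those carbons carries a methyl group. The pivalate holds on through O1. O4 hangs from the same carbon as O1 and touches no metal. N3 gives the third hold. It sits in a six-membered ring with two further nitrogens, and that ring is fused to a six-membered ring carrying a ketone. A phenyl group stands on one of the further nitrogens. The carbon next to N3 carries a benzene ring. C5 belongs to that benzene ring, beside the carbon that joins the two rings, and H5 sits on C5. In the end drawing, Rh6-C5 closes a five-membered ring through N3. O4 carries the former H5, and the acid stays on Rh6 through O1, now its carbonyl oxygen.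

The drawing leaves things open. How near does C5 stand to the metal at the start? How does the hydrogen travel from C5 to O4? What happens to the hold of O1 along the way? What angles does Rh6 keep? How much energy does the passage cost?

I take the metal and its new carbon first. At the start C5 is within reach of Rh6, a contact that is not drawn. Rh6-C5 passes from 2.52 Å in the starting form to 2.21 Å at the top of the barrier and to 2.04 Å in the final form. Then I follow the hydrogen. C5-H5 is 1.10 Å in the starting form and 1.32 Å at the top of the barrier. At the top of the barrier H5-O4 is 1.33 Å, in the final form 0.98 Å. At the top of the barrier the angle C5-H5-O4 comes to 167°. Now I turn to the other atoms on Rh6. Rh6-O1 runs from 2.05 Å in the starting form to 2.09 Å at the top of the barrier and to 2.16 Å in the final form. At the top of the barrier the angle N3-Rh6-C5 is 77°, in the final form 79°. The angle O1-Rh6-C5 measures 100° at the top of the barrier.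

Then come the energies. OrbMol v2 was fitted to ωB97M-V/def2-TZVPD; a small network taught at this level on like steps corrected the electronic energies. The complex is a singly charged cation, taken without a counterion. Barriers count from the starting form, as gas-phase electronic energy. I read a barrier of 5.5 kcal/mol. The path began from one starting conformer. The barrier counts from the form with one free carboxylate arm, not from the chelate. The step ends 10.1 kcal/mol below its start. I also note an activation barrier of 15.6 kcal/mol for the way back. Zero-point energy is missing from the electronic energies, and a hydrogen moves in this step. The earlier and later steps of the cycle were not computed.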